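The bonds to make and break can be read straight off the drawing: `C[C:7](=[O:3])[CH:1]=[C:2]=[O:5].C1CC1[CH:10]=[O:8]>>C[C:7]1=[CH:1][C:2](=[O:5])[O:8][C@H:10](C2CC2)[O:3]1`. As drawn, from left to right, this step is a [4+2] cycloaddition of an alpha-oxoketene with a carbonyl compound to a 1,3-dioxin-4-one. Two bonds have to be made: O3-C10 and C2-O8. None is broken outright. At the aldehyde, C10-O8 drops to a single bond. On the ketene side, O3-C7 drops to a single bond, C1-C2 drops to a single bond, and C7-C1 rises to a double bond. The ketene `C[C:7](=[O:3])[CH:1]=[C:2]=[O:5]` is a short open chain: C7 is a ketone carbon carrying O3 and a methyl group, and it is joined to C1. C1 holds one hydrogen and is double-bonded to C2, which is double-bonded to O5. The aldehyde `[O:8]=[CH:10]C1CC1` has O8 on C10, and C10 also carries one hydrogen and a cyclopropyl group. The product `C[C:7]1=[CH:1][C:2](=[O:5])[O:8][C@H:10](C2CC2)[O:3]1` is a single molecule with a six-membered ring that holds two oxygens. In it, C10 bears O3, O8, its hydrogen and the cyclopropyl group, and it is a stereocentre, drawn as one configuration. C2, now joined to O8, carries O5 as a carbonyl oxygen, and the methyl group sits on C7. Electronic energies in the gas phase are used throughout; both levels are run on one set of geometries, from B3LYP-D3(BJ)/def2-SVP; reaction energies are differences between the separate, relaxed molecules of the two sides. The reaction energy of this step is -30.4 kcal/mol at B3LYP-D3(BJ)/def2-SVP, -23.9 kcal/mol at B3LYP-D3(BJ)/def2-TZVP; that is a shift of +6.5 kcal/mol. Among the 473 steps counted for this class, the same change of level shifts the reaction energy by +7.6 kcal/mol in the median, by +6.4 kcal/mol to +9.2 kcal/mol in eight of ten; this step, one of those counted, lies inside that span. Given a further step of the class, the reaction energy at B3LYP-D3(BJ)/def2-TZVP is estimated as the one at B3LYP-D3(BJ)/def2-SVP plus 7.6 kcal/mol; 1.6 kcal/mol is the margin, that span's farthest reach from its median; it is the shift's spread that the margin measures: how near either level comes to the true value is another matter. Worked on this step, -30.4 kcal/mol plus 7.6 kcal/mol makes -22.8 kcal/mol; the value computed at B3LYP-D3(BJ)/def2-TZVP is -23.9 kcal/mol; the difference, 1.1 kcal/mol, is inside the margin. With the geometries unchanged, a better level, ωB97M-V/def2-TZVP, gives this step a reaction energy of -30.0 kcal/mol.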